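Question: for the ring closure of `[H]/N=C(\[C:6]#[N:2])O[CH2:9]C` to `C[C@@H]1N[C+]=C([NH-])O1`, how does the computed barrier depend on the level at which the energy is evaluated?

Answer. N2-H9 forms, C9-N2 forms and C9-H9 breaks. With labels the step is `[H]/N=C(/O[CH2:9]C)[C:6]#[N:2]>>C[C@H:9]1OC([NH-])=[C+:6][NH:2]1`. In the reactant, C9 is the methylene carbon of the ethoxy group, bonded to the oxygen, to a methyl group and to H9. N2 is the nitrogen of the cyano group, and C6 is its carbon. The hydrogen H9 passes from C9 to N2, and C9 itself becomes bonded to N2. C9 and C6 are already linked through the oxygen and the imidate carbon, so the product as drawn holds a five-membered ring. In the drawing, that ring carries a formal positive charge on C6, and the exocyclic nitrogen carries a formal negative charge. At the saddle point, the atoms C9, H9 and N2 form a three-membered ring, and the bond C6-N2 lies outside it.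

The saddle point and the minima on both sides were optimised at B3LYP-D3(BJ)/def2-SVP in the gas phase; the other levels are single points on those geometries. How high is the barrier of this step, and what does going to each other level do to it?

As a convention, what follows is electronic energy at B3LYP-D3(BJ)/def2-SVP in the gas phase wherever nothing else is named, with each barrier counted from the minimum at the reactant end of the path.

The shifts come before the barriers themselves. On the same set of structures, going from B3LYP-D3(BJ)/def2-SVP to M06-2X/def2-TZVP//B3LYP-D3(BJ)/def2-SVP, in electronic energy in the gas phase, raises the barrier, counted from the minimum at the reactant end of the path, by 9.1 kcal/mol. For the remaining level, going from B3LYP-D3(BJ)/def2-SVP to ωB97M-V/def2-TZVP//B3LYP-D3(BJ)/def2-SVP, in electronic energy in the gas phase, raises the barrier, counted from the minimum at the reactant end of the path, by 9.0 kcal/mol.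

The barriers themselves come next, in the same order of levels. The calculation finds that, with the saddle point and the minima on both sides kept as optimised at B3LYP-D3(BJ)/def2-SVP, the barrier in electronic energy above the minimum at the reactant end of the path in the gas phase comes to 75.0 kcal/mol at B3LYP-D3(BJ)/def2-SVP, 84.1 kcal/mol at M06-2X/def2-TZVP and 84.0 kcal/mol at ωB97M-V/def2-TZVP.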